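Start with what the two drawings show. `[CH:4]#[N+:9][CH2-:2]` is a chain of three heavy atoms: C4, which carries one hydrogen, the positively charged N9 in the middle, and the methylene end C2 with the negative charge. `CO/[CH:8]=[CH:5]/C#N` is an alkene with a group at each end. C8 carries the methoxy group and C5 carries the cyano group, and the two groups stand across the double bond from each other.

The product `CO[C@H:8]1[CH:4]=[N:9][CH2:2][C@@H:5]1C#N` is a five-membered ring. To make it, C4-C8 forms and C2-C5 forms. The carbon with the methoxy group is then joined to the end of the chain that bears one hydrogen, and the carbon with the cyano group is joined to the methylene end. In the drawn product C8-C5 drops to a single bond, and C4 and N9 share a double bond. Both formal charges of the chain are gone in the ring.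

For somebody who wants to use such a result, the open questions are plain. How high is the climb from the two free molecules to the saddle point? How much energy comes out once the ring is closed? And how much does the barrier depend on the level at which the energy is taken?

A word on conventions comes before any number: unless something else is named, an energy here is an electronic energy at B3LYP-D3(BJ)/def2-SVP in the gas phase, and a barrier is counted from the separated molecules. The saddle point and the minima on both sides were optimised there, and every other level is a single point on those structures.

For the climb the calculation finds a barrier of 4.2 kcal/mol in electronic energy above the separated molecules at B3LYP-D3(BJ)/def2-SVP in the gas phase. Ring closure comes with a reaction energy in electronic energy between the separate, relaxed molecules of the two sides at B3LYP-D3(BJ)/def2-SVP in the gas phase that comes to -60.2 kcal/mol.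

Now the other levels, one name after another. The next one in line has a barrier of 3.8 kcal/mol in electronic energy above the separated molecules at M06-2X/6-31G(d)//B3LYP-D3(BJ)/def2-SVP in the gas phase. Against the geometry's own level, in electronic energy in the gas phase, the change from B3LYP-D3(BJ)/def2-SVP to M06-2X/6-31G(d)//B3LYP-D3(BJ)/def2-SVP moves the barrier, counted from the separated molecules, by 0.4 kcal/mol, which counts as about the same.

Then comes a barrier of 2.8 kcal/mol in electronic energy above the separated molecules at PBE0-D3(BJ)/def2-SVP//B3LYP-D3(BJ)/def2-SVP in the gas phase. Here, in electronic energy in the gas phase, the change from B3LYP-D3(BJ)/def2-SVP to PBE0-D3(BJ)/def2-SVP//B3LYP-D3(BJ)/def2-SVP lowers the barrier, counted from the separated molecules, by 1.5 kcal/mol.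

With the next basis set the computed value is a barrier of 3.6 kcal/mol in electronic energy above the separated molecules at PBE0-D3(BJ)/def2-TZVP//B3LYP-D3(BJ)/def2-SVP in the gas phase. For this level, in electronic energy in the gas phase, the change from B3LYP-D3(BJ)/def2-SVP to PBE0-D3(BJ)/def2-TZVP//B3LYP-D3(BJ)/def2-SVP moves the barrier, counted from the separated molecules, by 0.7 kcal/mol, which counts as about the same.

One level remains, with a barrier of 6.3 kcal/mol in electronic energy above the separated molecules at ωB97X-D/6-311+G(d,p)//B3LYP-D3(BJ)/def2-SVP in the gas phase. As for its shift, in electronic energy in the gas phase, the change from B3LYP-D3(BJ)/def2-SVP to ωB97X-D/6-311+G(d,p)//B3LYP-D3(BJ)/def2-SVP raises the barrier, counted from the separated molecules, by 2.1 kcal/mol. Outside that comparison, ωB97M-V/def2-TZVP, which benchmarks usually find more accurate, gives this step a reaction energy of -68.6 kcal/mol on the same geometries.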